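Groups at the reacting atoms first, from the drawing `[N-:9]=[N+:3]=[O:5].COC(=O)CC[C:4]#[CH:6]>>COC(=O)CC[c:4]1[o:5][n:3][n:9][cH:6]1`. In the alkyne `COC(=O)CC[C:4]#[CH:6]`, C4 is the inner alkyne carbon and carries a chain of two methylene units ending in the methyl ester group, while C6 is the terminal alkyne carbon and carries one hydrogen. The other molecule, `[N-:9]=[N+:3]=[O:5]`, is three atoms in a row with no substituents: N9 at one end with the formal negative charge, N3 in the middle with the formal positive charge, O5 at the other end. As drawn, from left to right, this step is a 1,3-dipolar cycloaddition of nitrous oxide to an alkyne.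

Two bonds form: O5-C4 joins the oxygen end to the chain-bearing carbon, and N9-C6 joins the nitrogen end to the terminal carbon. On the reactant side, O5-N3 and N3-N9 are drawn as double bonds and C4-C6 as a triple bond. The product `COC(=O)CC[c:4]1[o:5][n:3][n:9][cH:6]1` has a new five-membered ring, in which C4 now bears O5 and the chain, C6 bears N9 and its hydrogen, and no formal charge remains.

The geometries come from B3LYP-D3(BJ)/def2-SVP; the barriers, electronic energies in the gas phase, count from the separated molecules. This step's barrier is 31.6 kcal/mol at M06-2X/def2-TZVP and 28.4 kcal/mol at ωB97M-V/def2-TZVP: it moves by -3.2 kcal/mol. The moves of 119 steps computed alike in its class have the median -3.2 kcal/mol; eight of ten moves range from -3.5 kcal/mol to -3.0 kcal/mol: this step lies inside that span. The class's median added to the barrier at M06-2X/def2-TZVP estimates the barrier at ωB97M-V/def2-TZVP for a next step computed alike, 0.3 kcal/mol being the allowance: eight of ten or more of the counted steps lay inside. This step's own barriers, 31.6 kcal/mol at M06-2X/def2-TZVP and 28.4 kcal/mol at ωB97M-V/def2-TZVP, differ by 3.2 kcal/mol; the median puts the sum at 28.4 kcal/mol, a distance of 0.0 kcal/mol: within the allowance. This step belongs to the 119 steps counted.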